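In `C[C@H:5](C1CCCC1)[C:2](=O)[N:8]=[N+:4]=[N-:3]>>C[C@H:5](C1CCCC1)[N:8]=[C:2]=O.[N:4]#[N:3]`, one bond has to be made, C5-N8, and two have to be broken, C5-C2 and N8-N4. The reactant, `C[C@@H:5]([C:2](=O)[N:8]=[N+:4]=[N-:3])C1CCCC1`, is an acyl azide. Its carbonyl carbon C2 bears the carbonyl oxygen, the saturated carbon C5 and a chain of three nitrogens, attached through N8 and running on to N4 and then to the terminal N3. The chain is drawn with a positive formal charge on N4 and a negative formal charge on N3. C5 is a stereocentre with four different substituents: a hydrogen, a methyl group, a cyclopentyl ring of five carbons and the acyl azide carbon C2. What happens is a single step in which the whole substituted carbon C5 passes from carbon to nitrogen, from C2 to N8, while the two terminal nitrogens leave. In the same step, C2-N8, drawn as a single bond in the reactant, rises to a double bond. N4-N3, drawn as a double bond in the reactant, ends as the triple bond of the dinitrogen molecule `N#N`. The other product is the isocyanate `C[C@@H:5]([N:8]=[C:2]=O)C1CCCC1`. In it, N8 stands between C5 and C2, and C2 carries double bonds to N8 and to its oxygen, which never leaves it. The formal charges of the azide chain are gone from both products. The hydrogen, the methyl group and the cyclopentyl ring all stay on C5, and no bond inside the ring or the methyl group changes. Their drawn configuration at C5 is the same on both sides of the reaction, with N8 in the place of C2.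

As drawn, this reaction is a Curtius rearrangement; a card of that class is counted over 34 such reactions that we have computed ourselves, each with a path that joins its two ends; all of them start from an acyl azide whose carbonyl carbon is bound to a saturated carbon with one hydrogen; of this reaction the same holds, and the card was counted without it. At ωB97M-V/def2-TZVP//B3LYP-D3(BJ)/def2-SVP in the gas phase, all energies are electronic; a barrier counts from the minimum at the reactant end of the path. The card's barriers have a median of 26.5 kcal/mol, which is the card's estimate for this reaction; eight of ten lie between 25.7 kcal/mol and 29.6 kcal/mol. The card's test on itself: each member is left out in turn and given the median of the others; the mean absolute error is 1.1 kcal/mol, and 79% of the estimates lie within two kcal/mol. This reaction's barrier from the calculation itself is 25.8 kcal/mol. Against the card's middle eight tenths this barrier lies at the span's lower edge. At 0.7 kcal/mol too high, the estimate's miss is about as large as the card's mean error of 1.1 kcal/mol. At the saddle point, for C5-N8 the card's middle eight tenths run from 2.19 Å to 2.26 Å; the median of all, 2.20 Å, is the estimate; the calculated length, 2.20 Å, lies 0.00 Å from it; for C5-C2 the card's middle eight tenths run from 1.60 Å to 1.64 Å; the median of all, 1.60 Å, is the estimate; the calculated length, 1.60 Å, lies 0.00 Å from it; for N8-N4 the card's middle eight tenths run from 1.75 Å to 1.81 Å; the median of all, 1.79 Å, is the estimate; the calculated length, 1.78 Å, lies 0.01 Å from it. As judged by how far its bonds have changed, the saddle point is early.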